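Which bonds change when the two molecules of this step meet, and what does the calculation give for its barrier? Read from the reaction as drawn, `COC(=O)Oc1cccc([C:6]#[N+:7][S-:1])c1.Cl[C:5]#[CH:9]>>COC(=O)Oc1cccc(-[c:6]2[n:7][s:1][c:5](Cl)[cH:9]2)c1`, an aryl ring sits on C6, a chlorine atom on C5 and a hydrogen atom on C9. The step drawn here, read from left to right, is a 1,3-dipolar cycloaddition of a nitrile sulfide to an alkyne.

The molecule `COC(=O)Oc1cccc([C:6]#[N+:7][S-:1])c1` holds a chain of three reacting atoms: C6 is joined to N7 by a triple bond, N7 bears a formal positive charge, and S1, bonded to N7 alone, bears a formal negative charge. The benzene ring on C6 has one further substituent, a methyl carbonate group, bonded through an oxygen atom at the position meta to C6. Both positions ortho to C6 carry hydrogen atoms. The methyl carbonate group is the same on both sides of the reaction. The partner `[CH:9]#[C:5]Cl` is chloroacetylene, an alkyne with a triple bond between C9 and C5 and one substituent at each end: chlorine on C5, hydrogen on C9.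

Two bonds form in this step, C6-C9 and S1-C5. The carbon end of the chain meets the hydrogen-bearing alkyne carbon, and the sulfur end meets the chlorine-bearing alkyne carbon. No bond breaks as drawn: C6-N7 and C9-C5, both triple in the reactants, remain as bonds of the new ring. The product `COC(=O)Oc1cccc(-[c:6]2[cH:9][c:5](Cl)[s:1][n:7]2)c1` holds one new five-membered ring, an isothiazole, and carries no formal charges. In that ring C6 bears the aryl ring, C9 the hydrogen, and C5 the chlorine, with S1 as its neighbour.

The geometries come from B3LYP-D3(BJ)/def2-SVP; the barriers, electronic energies in the gas phase, count from the separated molecules. 7.4 kcal/mol at B3LYP-D3(BJ)/def2-SVP, 9.5 kcal/mol at B3LYP-D3(BJ)/def2-TZVP: this step's barrier moves by +2.1 kcal/mol between the two. Its class, 298 steps computed alike, has a median of +2.4 kcal/mol for that change, with eight of ten from +1.8 kcal/mol to +3.4 kcal/mol: this step lies inside that span. For a next step of this class computed alike: add the class's median to the barrier at B3LYP-D3(BJ)/def2-SVP and allow for 1.0 kcal/mol: so near the sum came to the barrier at B3LYP-D3(BJ)/def2-TZVP in eight of ten or more of these steps. For this step too the sum came within the allowance: 9.8 kcal/mol, 0.3 kcal/mol from its barrier at B3LYP-D3(BJ)/def2-TZVP.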